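Notes for later, two reactions side by side: the formyl member, `CC(C)[C:3]#[N+:7][O-:9].C/[CH:5]=[CH:1]/C=O>>CC(C)[C:3]1=[N:7][O:9][C@@H:1](C=O)[C@@H:5]1C`, and the nitro member, `CC(C)[C:3]#[N+:7][O-:9].C/[CH:5]=[CH:1]/[N+](=O)[O-]>>CC(C)[C:3]1=[N:7][O:9][C@H:1]([N+](=O)[O-])[C@H:5]1C`.

The two reactions shown share their class: either one, taken from left to right as drawn, is a 1,3-dipolar cycloaddition of a nitrile oxide to an alkene.

Same in both members: the left-hand side has the nitrile oxide, with C3 triply bonded to N7, N7 bonded to O9, and an isopropyl group on C3. Beside it stands an alkene whose double bond is C5-C1, with a methyl group on C5. The right-hand side is one molecule, built around a five-membered ring of C3, N7, O9, C1 and C5. Two bonds form, C3-C5 and O9-C1, and these close the ring. No bond is gone entirely. C5-C1 drops to a single bond. C3-N7 is drawn triple on the left-hand side and double on the right-hand side. The formal charges on N7 and O9 are gone too.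

The one group that changes: formyl in the formyl member, nitro in the nitro member. On the left-hand side it sits directly on C1, one end of the alkene double bond, so on an atom whose bonds change. On the right-hand side it is still on C1, now the ring carbon bonded to O9 and C5.

The same structures, those optimised in the gas phase, are used in both media; what is compared throughout is the electronic reaction energy at B3LYP-D3(BJ)/def2-SVP; either member's reaction energy is a difference between the separate, relaxed molecules of the two sides: right-hand side less left-hand side; lower means more negative or less positive, and a lower member is named only where the two differ by more than 1.0 kcal/mol.

In the gas phase the reaction energy of the formyl member is -37.1 kcal/mol and that of the nitro member -42.1 kcal/mol; the two differ by 5.0 kcal/mol, with the nitro member the lower.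

In a conductor-like polarizable continuum model of toluene the formyl member shows a reaction energy of -36.0 kcal/mol, the nitro member one of -41.7 kcal/mol; the difference comes to 5.7 kcal/mol, and the lower value belongs to the nitro member.

On paper, the nitro member's reaction forwards and the formyl member's backwards add up to an exchange, whose energy is the nitro member's reaction energy less the formyl member's.

The formyl member's reaction energy shifts by +1.1 kcal/mol between the gas phase and the conductor-like model of toluene; the nitro member's shifts by +0.4 kcal/mol; the difference between the two changes by 0.7 kcal/mol, from -5.0 kcal/mol to -5.7 kcal/mol.

For this class the count runs over 865 pairs, which draw on 961 reactions: this change of medium shifts a reaction energy by 0.4 kcal/mol and the difference within a pair by 0.3 kcal/mol, median sizes; in eight pairs out of ten the difference changes by at most 0.7 kcal/mol; of 624 pairs with a lower member in the gas phase, that member is still the lower in the conductor-like model of toluene in 589, the other one in none, and the call is too close in 35; this pair was itself counted.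

In the case of one more pair from this class, take the difference as it stands in the gas phase and use that value in the conductor-like model of toluene: eight pairs out of ten stay within 0.7 kcal/mol; the ranking is kept in 589 of 624 ranked pairs; for a single reaction energy the median shift is 0.4 kcal/mol, above the difference's 0.3 kcal/mol yet under two times that; agreement between the two settings is counted; the accuracy of the continuum model is a separate matter.

This pair: a change of 0.7 kcal/mol in the difference, within the 0.7 kcal/mol that covers eight pairs in ten; and the nitro member keeps the lower reaction energy from the gas phase to the conductor-like model of toluene.

How often such an estimate holds was counted on some computed cases of the class; for further cases it may hold less often.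

With the geometries unchanged, a better level, ωB97M-V/def2-TZVP, gives gas-phase reaction energies of -44.2 kcal/mol for the formyl member and -49.0 kcal/mol for the nitro member.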